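Notes to self on the rearrangement `[H]/N=[C:2](\C)[NH:9]N[CH:4]=[O:7]>>[H]/N=[C:2](\C)[O:7][CH:4]1N[NH:9]1`. Start with what the drawing shows. The reactant `[H]/N=[C:2](\C)[NH:9]N[CH:4]=[O:7]` is an open chain. C2 carries a methyl group, an imine nitrogen with its hydrogen, and N9. N9 is an amine-type nitrogen bonded on its other side to a second nitrogen, and that nitrogen carries the formyl group, C4 with its hydrogen and the doubly bonded O7. In the product `[H]/N=[C:2](\C)[O:7][CH:4]1N[NH:9]1` the methyl group and the imine nitrogen still sit on C2, but C2 now hangs on O7, and C4 is part of a three-membered ring with both nitrogens.

The bookkeeping of bonds is short. N9-C4 forms and C2-O7 forms. N9-C2 breaks. C4-O7 drops to a single bond. The reacting atoms C2, N9, C4 and O7 make up a ring of four atoms at the transition state.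

What would one expect without numbers? The forecaster reasoned that O7 should act as the nucleophile of the chain and C2 as its electrophilic partner. It reasoned that O7 would swing in on C2 and that N9-C2 should weaken only once C2 had turned roughly tetrahedral. The forecaster concluded that C2-O7 would change before N9-C2, and that the path would run in two stages, an addition-like phase and then a migration phase. The forecaster judged the product to be costly, so it expected a late transition state. The forecaster also expected the barrier to be very high, since nothing would be there to relay a proton or to catalyse the step.

Now along the path. Two conventions come in here: the charges are IAO charges and the bond orders are of Wiberg's kind, in the IAO basis, and energies are given in electronic energy at B3LYP-D3(BJ)/def2-SVP in the gas phase, unless something else is named, and a barrier is counted from the minimum at the reactant end of the path.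

The place to look in the middle of the stretch is the corner at N9, which holds the old partner C2 and the new partner C4, with O7 across from it. In the calculation, at 50% of the stretch of the path in which the bonds change the electronic energy at B3LYP-D3(BJ)/def2-SVP in the gas phase is 64.3 kcal/mol above the minimum at the reactant end of the path, with N9-C4 at 1.62 Å (bond order 0.53), C2-O7 at 2.15 Å (0.09), N9-C2 at 1.52 Å (0.87).

Where is the top? The computed path has the transition state comes at 69% of the stretch of the path in which the bonds change. On the position of the saddle point, the blind forecast that the transition state would be late holds: judged by how far the bond changes have come, the transition state is late.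

How high is it? The climb comes out as a barrier in electronic energy above the minimum at the reactant end of the path at B3LYP-D3(BJ)/def2-SVP in the gas phase that comes to 85.0 kcal/mol. A single-point energy on the same geometry yields a barrier in electronic energy above the minimum at the reactant end of the path at ωB97M-V/def2-TZVP//B3LYP-D3(BJ)/def2-SVP in the gas phase that comes to 80.0 kcal/mol. Regarding the height, the blind forecast of 58.0 kcal/mol for the barrier in electronic energy above the minimum at the reactant end of the path at B3LYP-D3(BJ)/def2-SVP in the gas phase lies 27.0 kcal/mol under the calculated value.

Next question: do the bonds change one after the other? For the two new bonds, along the path N9-C4 changes before C2-O7. The blind forecast that C2-O7 would change before N9-C2 along the path stays open: the calculation does not settle it. As for the number of phases, the forecast that the path would run in two stages does not hold: the path runs in one stage.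

What remains is the product end, where the three-membered ring and the new link from C2 to O7 are the things to check. There, at 100% of the stretch of the path in which the bonds change the electronic energy at B3LYP-D3(BJ)/def2-SVP in the gas phase is 47.3 kcal/mol above the minimum at the reactant end of the path, with N9-C4 at 1.43 Å (bond order 0.98), C2-O7 at 1.40 Å (0.94), N9-C2 at 2.36 Å (0.04).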